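The bonds to be made and broken in `C[C:3]1=[CH:5][C:4](=O)[C@@:1]1(C)Cc1ccccc1>>C/[C:3]([CH:5]=[C:4]=O)=[C:1](\C)Cc1ccccc1` all lie among four carbon atoms: C1, C3, C4 and C5. The step drawn here, read from left to right, is an electrocyclic ring opening of a cyclobutenone to a vinylketene. The reactant `C[C:3]1=[CH:5][C:4](=O)[C@@:1]1(C)Cc1ccccc1` holds these four atoms in one four-membered carbocycle, and the order around the ring is C1, C3, C5, C4, with the C4-C1 bond closing it. C4 is the carbonyl carbon, double-bonded to its oxygen and singly bonded to C5 and C1. C5 bears one hydrogen and is joined to C3 by the double bond of the ring. C3 carries a methyl group and is singly bonded to C1. C1 is a stereocentre with four carbon neighbours: C3, C4, a methyl group and the methylene of a benzyl group, whose phenyl ring is unsubstituted. One bond breaks and none forms: C4-C1 breaks, and the ring opens. The other three bonds change order. C5-C3 drops to a single bond, C4-C5 rises to a double bond, and C3-C1 rises to a double bond. The two methyl groups, the benzyl group and the hydrogen on C5 stay on the atoms that carry them in the reactant. The product `C/[C:3]([CH:5]=[C:4]=O)=[C:1](\C)Cc1ccccc1` is an open chain. In it, C4 bears two double bonds, one to oxygen and one to C5, and the new C3-C1 double bond has the two methyl groups drawn on the same side. C1 is no longer a stereocentre. The geometries come from B3LYP-D3(BJ)/def2-SVP; the barriers, electronic energies in the gas phase, count from the reactant at its lowest located minimum. At B3LYP-D3(BJ)/def2-SVP this step's barrier is 29.6 kcal/mol, at B3LYP-D3(BJ)/def2-TZVP 27.9 kcal/mol: a move by -1.7 kcal/mol. For that change the class's median is -1.3 kcal/mol over 578 steps computed alike; eight of ten lie between -2.1 kcal/mol and -0.7 kcal/mol; this step lies inside that span. In eight of ten or more of these steps the class's median, added to the barrier at B3LYP-D3(BJ)/def2-SVP, gave the barrier at B3LYP-D3(BJ)/def2-TZVP to within 0.8 kcal/mol: on a next step of the class computed alike allow for that much. For this step the sum is 28.3 kcal/mol and the barrier at B3LYP-D3(BJ)/def2-TZVP 27.9 kcal/mol: 0.4 kcal/mol apart, within the allowance.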